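Bonds to make and break, by label, read straight off the drawing: `O=[N+]([O-])c1ccc([N:7]=[N+:6]=[N-:5])cc1.CS(=O)(=O)[C:8]#[N:2]>>CS(=O)(=O)[c:8]1[n:7](-c2ccc([N+](=O)[O-])cc2)[n:6][n:5][n:2]1`.

The step drawn here, read from left to right, is a 1,3-dipolar cycloaddition of an organic azide to a cyano group.

Left side, two molecules. `[N-]=[N+]=Nc1ccc([N+](=O)[O-])cc1` is para-nitrophenyl azide: a benzene ring with a nitro group at one ring position and a chain of three nitrogens at the opposite one. `CS(=O)(=O)C#N` is methanesulfonyl cyanide: a cyano group on the sulfur of a methylsulfonyl group. Right side, one molecule: `CS(=O)(=O)c1nnnn1-c1ccc([N+](=O)[O-])cc1` is a tetrazole, a five-membered ring of four nitrogens and one carbon.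

New bonds: N7-C8 forms between the azide nitrogen on the benzene ring and the cyano carbon, and N5-N2 forms between the terminal azide nitrogen and the cyano nitrogen. Nothing has to be cut outright, and no atom leaves. By label, the new ring runs C8, N7, N6, N5, N2 and back to C8.

Three drawn bonds get rewritten as aromatic bonds. C8-N2 is a triple bond on the left and a ring bond on the right. N7-N6 is a double bond on the left and a ring bond on the right. N6-N5 links the positively charged middle nitrogen to the negatively charged end nitrogen of the azide; on the right, both are uncharged ring atoms.

At the reacting atoms: N7 carries the para-nitrophenyl ring, C8 carries the sulfur of the methylsulfonyl group, and N5 and N2 carry no substituent. The new N7-C8 bond puts those two groups on neighbouring ring atoms.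

Geometries, harmonic frequencies and energies are all computed at B3LYP-D3(BJ)/def2-SVP in the gas phase; a reaction energy here is the product side's energy less the reactant side's, taken between the separate, relaxed molecules of the two sides; throughout this class two molecules become one. A correction of +3.9 kcal/mol leads from this step's reaction energy of -36.6 kcal/mol in electronic energy to -32.7 kcal/mol with zero-point energy. Joining two molecules into one turns part of their free motion into vibrations; each vibration holds zero-point energy even at absolute zero, and the product side carries more of that energy: the surplus is the correction. Across all classes, over 30,156 computed steps in which two molecules become one (none larger than 28 non-hydrogen atoms), the median of the corrections is +4.5 kcal/mol and four in five fall between +3.4 kcal/mol and +5.6 kcal/mol; for a step whose class is not counted, that gives the rule by the count of molecules: electronic reaction energy plus 4.5 kcal/mol, margin 1.1 kcal/mol. That count is mostly of cycloadditions, though, and a whole class of any kind can lie outside its margin. The 31 steps counted for this class have their median correction at +4.0 kcal/mol, and four in five of the corrections lie between +3.8 kcal/mol and +4.3 kcal/mol; this step's own correction lies inside that range. The class's rule gives a further step's reaction energy with zero-point energy as its electronic reaction energy plus 4.0 kcal/mol, and its margin is 0.3 kcal/mol (how far that range reaches from its median: at least four in five of the counted steps stay within that margin); what the margin covers is the correction's spread, not the error of a reaction energy. This step by the count of molecules: -32.1 kcal/mol, against -32.7 kcal/mol from the calculation, a gap of 0.6 kcal/mol, inside the count's margin of 1.1 kcal/mol. With the class's median instead, -36.6 kcal/mol plus 4.0 kcal/mol makes -32.6 kcal/mol, 0.1 kcal/mol away from the computed -32.7 kcal/mol, inside the class's margin of 0.3 kcal/mol; the nearer estimate is the class's.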